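Which bonds change in `C[C:2](C)=[CH:5][CH2:9][O:1][S@:6](=O)c1ccco1>>C[C:2](C)([CH:5]=[CH2:9])[S:6](=O)(c1ccco1)=[O:1]`, and what does its barrier come to in two kinds of calculation?

C2-S6 has to form and C9-O1 has to break. The step drawn here, read from left to right, is a [2,3] rearrangement of an allyl sulfinate to an allyl sulfone. The reactant is a sulfinate ester. S6 is drawn as a stereocentre and carries a doubly bonded oxygen, O1, and a furan ring, attached through the ring carbon next to the furan oxygen. O1 links S6 to C9, a methylene carbon. C9 is joined to C5, which bears one hydrogen and is doubly bonded to C2, and C2 carries two methyl groups. C2-C5 drops to a single bond, C5-C9 rises to a double bond, and O1-S6 rises to a double bond. At the saddle point the reacting atoms C2, C5, C9, O1 and S6 form a ring of five atoms. In the product, a sulfone, S6 bears two doubly bonded oxygens, the furan ring and C2. C2 is now a quaternary carbon holding S6, the two methyl groups and a vinyl group made of C5 and C9, with C9 as its methylene end.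

Barriers from the reactant at its lowest located minimum, in electronic energy, in the gas phase, on geometries optimised at B3LYP-D3(BJ)/def2-SVP. +1.1 kcal/mol: by so much this step's barrier moves from B3LYP/def2-SVP, 34.3 kcal/mol, to B3LYP-D3(BJ)/def2-SVP, 35.4 kcal/mol. The moves of 98 steps computed alike in its class have the median -1.2 kcal/mol; eight of ten moves range from -2.2 kcal/mol to +0.3 kcal/mol: this step lies over the upper end of that span. The allowance is larger than the size of the class's median move, -1.2 kcal/mol, and carries more weight; for a next step computed alike expect the barrier at B3LYP-D3(BJ)/def2-SVP within 1.5 kcal/mol of its barrier at B3LYP/def2-SVP plus the class's median: of the steps counted, eight of ten or more bear that out. By themselves this step's two barriers differ by 1.1 kcal/mol; counting the median in, the sum is 33.1 kcal/mol, the distance 2.3 kcal/mol: outside the allowance; for this one step adding the median widens the miss. This step is one of the 98 steps counted.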